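`C[C:9](C)=[O+:1][O-:2].CC(C)(C)C[NH2:8]`

Two bonds have to be made and one has to go: C9-N8 and O2-H8 are new, and N8-H8 is lost, in the step `C[C:9](C)=[O+:1][O-:2].CC(C)(C)C[NH2:8]>>CC(C)(C)C[NH:8][C:9](C)(C)[O:1][OH:2]`. Read it as you would read any scheme at the bench. The left side holds two molecules. The carbonyl oxide `C[C:9](C)=[O+:1][O-:2]` brings C9, which carries two methyl groups and a double bond to O1. O1 has the formal positive charge, and O2, bonded to O1, has the formal negative charge. The amine `CC(C)(C)C[NH2:8]` brings N8 with its two hydrogens, one of them H8, and N8 is attached to a methylene group that carries a tert-butyl group. On the right stands one molecule, `CC(C)(C)C[NH:8][C:9](C)(C)[O:1][OH:2]`. In it C9 carries N8, O1 and the two methyl groups, N8 keeps one hydrogen, and O2 carries the former H8. Both formal charges are gone. C9-O1 drops to a single bond.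

The step drawn here, read from left to right, is an addition of an N-H bond across a carbonyl oxide.

From the drawing alone, a chemist can say which atoms must meet, and that N8 has to give up H8 to O2 somewhere on the way. The drawing is silent on where the barrier stands, how high it is and in what order the bonds move. Those answers need the calculation.

For the figures, the level is B3LYP-D3(BJ)/def2-SVP in the gas phase, the energies are given in electronic energy and a barrier is counted from the complex of the two partners, unless something else is named. For the bonds, bond orders are Wiberg bond orders in the IAO basis.

The atoms to watch are N8, C9, O2 and H8. Along the computed path, the point at 25% of the stretch of the path in which the bonds change has an electronic energy at B3LYP-D3(BJ)/def2-SVP in the gas phase of 4.8 kcal/mol above the complex of the two partners, with 2.17 Å for C9-N8 (bond order 0.27), 1.86 Å for O2-H8 (0.10), 1.04 Å for N8-H8 (0.81).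

Where does the transition state lie? The transition state lies at 34% of the stretch of the path in which the bonds change. How high does the energy stand there? The calculation arrives at a barrier of 5.0 kcal/mol in electronic energy above the complex of the two partners at B3LYP-D3(BJ)/def2-SVP in the gas phase. Next to it stands a barrier of 4.1 kcal/mol in electronic energy above the complex of the two partners at ωB97M-V/def2-TZVP//B3LYP-D3(BJ)/def2-SVP in the gas phase.

How far have the bond changes come at that saddle point? Judged by how far the bond changes have come at the transition state, 17% on average (under 40% early, over 60% late), the transition state is early; the per cent of the stretch says where it lies on the way, which is another measure. Which bond has moved on the most there, C9-N8, O2-H8 or N8-H8? C9-N8 is further along than O2-H8 at the transition state, and C9-N8 is further along than N8-H8 at the transition state.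

Do these bonds change together or one after the other over the whole path? Along the path O2-H8 lags behind C9-N8, and along the path N8-H8 lags behind C9-N8. Along the path O2-H8 and N8-H8 change together. In the calculation, C9-N8 reaches half of its change at 51% of the stretch of the path in which the bonds change. For H8 on its nitrogen side, N8-H8 reaches half of its change at 71% of that stretch. On its oxygen side, O2-H8 reaches half of its change at 71% of that stretch. The path runs in two stages through a single transition state, with no minimum between them.

The atoms to check next are again H8, N8, O2 and C9. Down the path, the point at 96% of the stretch of the path in which the bonds change has an electronic energy at B3LYP-D3(BJ)/def2-SVP in the gas phase of 23.3 kcal/mol below the complex of the two partners, with 1.52 Å for C9-N8 (bond order 0.95), 0.99 Å for O2-H8 (0.74), 1.75 Å for N8-H8 (0.13). From the point at 96% of that stretch the energy has 5.8 kcal/mol yet to fall to the minimum at the product end of the path. The step comes out with a -29.1 kcal/mol reaction energy in electronic energy between the minima at the two ends of the path at B3LYP-D3(BJ)/def2-SVP in the gas phase.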